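`Clc1ccccc1[C:6]#[N+:2][S-:4].C[C:5]#[C:3]Br`

C6-C3 and S4-C5 have to be made, and no atom loses a partner, in the reaction `Clc1ccccc1[C:6]#[N+:2][S-:4].C[C:5]#[C:3]Br>>C[c:5]1[s:4][n:2][c:6](-c2ccccc2Cl)[c:3]1Br`. As drawn, from left to right, this step is a 1,3-dipolar cycloaddition of a nitrile sulfide to an alkyne.

What does the nitrile sulfide bring to these bonds? In `[S-:4][N+:2]#[C:6]c1ccccc1Cl`, C6 is triple-bonded to N2, which carries the formal positive charge, and N2 is bonded to S4, which carries the formal negative charge. C6 also bears a phenyl ring, with chlorine on the ring carbon next to the point of attachment.

What does the alkyne bring? In `C[C:5]#[C:3]Br`, C3 and C5 share the triple bond. Bromine sits on C3, and a methyl group sits on C5.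

Which end pairs with which? C6 bonds to C3, the carbon with bromine, and S4 bonds to C5, the carbon with the methyl group.

What stands at the end? The product `C[c:5]1[s:4][n:2][c:6](-c2ccccc2Cl)[c:3]1Br` is an isothiazole, a five-membered ring of S4, N2, C6, C3 and C5. C6-N2 and C3-C5, each triple in its reactant, are ring bonds here, and N2 and S4 carry no formal charge.

Every structure stays as optimised in the gas phase; a solvent model changes the energy alone; the barriers told here are electronic energies, all at B3LYP-D3(BJ)/def2-SVP; barriers are heights above the separated molecules. For this step a barrier of 8.3 kcal/mol in the gas phase stands beside one of 9.3 kcal/mol in a conductor-like polarizable continuum model of toluene, and the shift is +1.0 kcal/mol. With 413 steps of this class counted, the median shift of the barrier is +1.3 kcal/mol; eight of ten lie between +1.0 kcal/mol and +2.0 kcal/mol; this step belongs to those counted and lies at the lower edge of that span. Where a further step of this class comes in, the class's rule gives that step's barrier in the conductor-like model of toluene as the one in the gas phase plus 1.3 kcal/mol, plus or minus 0.7 kcal/mol, the farthest that the span runs from its median; no error of a continuum model is in that margin, only the spread of the shift; the margin of this class is larger than half of its median shift (0.7 kcal/mol against 1.3 kcal/mol): in eight of ten counted steps the barrier shifts the same way, by +1.0 kcal/mol at one end and +2.0 kcal/mol at the other. With this step's own numbers the rule reads 8.3 kcal/mol plus 1.3 kcal/mol, or 9.6 kcal/mol, and the calculation in the conductor-like model of toluene has 9.3 kcal/mol, and that leaves 0.3 kcal/mol, inside the margin; without the 1.3 kcal/mol of the rule the gap is 1.0 kcal/mol.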